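Start with what sits where on the drawing. The starting material, `Fc1cccc(/[CH:6]=[CH:3]\[O:1][CH2:7][CH:9]=[CH2:2])c1`, is an allyl vinyl ether, the classic setup for a Claisen rearrangement. O1 has two different arms. On one side it is bonded to C3, and C3 is double bonded to C6. C6 carries a phenyl ring with a fluorine meta to the point of attachment. On the other side O1 is bonded to the methylene carbon C7, then comes C9, and C9 is double bonded to the terminal methylene C2.

The two far ends of this chain, C6 and C2, are the atoms that have to meet. C6-C2 forms and O1-C7 breaks. C3-O1 rises to a double bond, C7-C9 rises to a double bond, C6-C3 drops to a single bond and C9-C2 drops to a single bond. The result is the aldehyde `[CH2:7]=[CH:9][CH2:2][C@@H:6]([CH:3]=[O:1])c1cccc(F)c1`, in which C6 bears the aryl ring, the new allyl chain and the aldehyde carbon C3.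

Both paths make and break exactly these bonds and end at that same product. The six atoms C6, C3, O1, C7, C9 and C2 form a ring at the transition state, and the fork lies in its shape: one path goes by a chair, the other by a boat.

The forecaster reasoned that a chair would keep the two ends staggered. It reasoned that a boat would force the two halves to eclipse and would bring the flagpole positions into close contact. The forecaster expected the aryl group on C6 to point away from the allyl part in the chair. In the boat that group would be pushed toward the forming ring or into contact with the hydrogens on C7 and C9. The forecaster reasoned that the remote fluorine would act on both paths equally. The forecaster thought that the ring oxygen would soften the penalty of the boat somewhat. The forecaster expected that the chair transition state would lie below the boat, and that the gap between them would be in the middle of the range for such ethers.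

For the numbers that come next, the level is ωB97M-V/def2-TZVP//B3LYP-D3(BJ)/def2-SVP in the gas phase and the energies are given in electronic energy, unless something else is named; a barrier is counted from the reactant at its lowest located minimum. On the order of the two barriers, the blind forecast that the chair path would have the lower barrier holds: the barrier in electronic energy above the reactant at its lowest located minimum at ωB97M-V/def2-TZVP//B3LYP-D3(BJ)/def2-SVP in the gas phase on the chair path, 31.7 kcal/mol, is lower than that on the boat path, 36.2 kcal/mol. The blind forecast of 4.0 kcal/mol for the gap by which the chair path would lie below the other, both barriers taken in electronic energy above the reactant at its lowest located minimum at ωB97M-V/def2-TZVP//B3LYP-D3(BJ)/def2-SVP in the gas phase, came out 0.5 kcal/mol too small, which counts as a hit.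

Anyone planning this step wants to see what the bonds look like at the top of each path. The chair structure shows lengths of 2.47 Å for C6-C2 and 2.01 Å for O1-C7 at the chair transition state. For the question of how far each bond has come, bond orders are Wiberg bond orders in the IAO basis, at B3LYP-D3(BJ)/def2-SVP. C6-C2 has covered 26% of the way to its product bond order at the chair transition state, and O1-C7 has covered 60% of the way to its product bond order.

Now the other shape. The boat structure shows lengths of 2.56 Å for C6-C2 and 2.11 Å for O1-C7 at the boat transition state. C6-C2 has covered 25% of the way to its product bond order, and O1-C7 has covered 67% of the way to its product bond order.

Which of the two bonds has moved the furthest in each structure? At the chair transition state, O1-C7 is further along than C6-C2, and at the boat transition state, O1-C7 is further along than C6-C2. And where does each saddle point sit along its path? The transition state is central in both paths.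

Back to the energy gap between the two routes: the barrier in electronic energy above the reactant at its lowest located minimum at ωB97M-V/def2-TZVP//B3LYP-D3(BJ)/def2-SVP in the gas phase of the chair path lies 4.5 kcal/mol below that of the boat path. The chair path is favoured over the boat path, of the paths computed.

Both routes finish at the same aldehyde. For the overall energy change, the reaction energy in electronic energy between the separate, relaxed molecules of the two sides at ωB97M-V/def2-TZVP//B3LYP-D3(BJ)/def2-SVP in the gas phase on the boat path, -15.7 kcal/mol, and that on the chair path, -15.7 kcal/mol, are about the same.

Now set the two structures side by side, one bond at a time, beginning with the bond being made. C6-C2 at the chair transition state, 2.47 Å, is shorter than that bond at the boat transition state, 2.56 Å. In terms of bond order, the share of its change in bond order that C6-C2 has made at the boat transition state, 25%, and that at the chair transition state, 26%, are about the same.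

Next comes the bond being broken. O1-C7 at the chair transition state, 2.01 Å, is shorter than that bond at the boat transition state, 2.11 Å. Its bond order tells this part of the comparison: the share of its change in bond order that O1-C7 has made at the boat transition state, 67%, is larger than that at the chair transition state, 60%.

The geometry level has its own pair of barriers: the barrier in electronic energy above the reactant at its lowest located minimum at B3LYP-D3(BJ)/def2-SVP in the gas phase on the chair path, 25.5 kcal/mol, is lower than that on the boat path, 28.9 kcal/mol.

Does the C6-C2 distance at the transition state go along with the barrier here?

In this pair the lower barrier in electronic energy above the reactant at its lowest located minimum at ωB97M-V/def2-TZVP//B3LYP-D3(BJ)/def2-SVP in the gas phase goes with the shorter C6-C2 distance at the transition state.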